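A: How far does the barrier for breaking up this bicyclic molecule differ from one level of theory to the next?

B: Let us start with the drawing, and take it slowly: `COC(OC)[C@@H:4]1[CH2:2][C@@H:5]2[CH:6]=[CH:10][C@H:7]1[CH:9]=[CH:3]2>>COC(OC)[CH:4]=[CH2:2].[cH:5]1[cH:6][cH:10][cH:7][cH:9][cH:3]1`. On the left, C4 carries the dimethoxymethyl group, a carbon with two methoxy groups on it. C4 is bonded to the methylene carbon C2, which carries no other group. The two bridgehead carbons are C5 and C7: C5 is bonded to C2, and C7 is bonded to C4. Each bridgehead also holds two alkene carbons, C6 and C3 on C5, and C10 and C9 on C7.

Two bonds must break, C5-C2 and C7-C4. C4-C2 rises to a double bond, and the alkene on the right keeps the dimethoxymethyl group. The six carbons C5, C6, C10, C7, C9 and C3 end up as the ring of benzene. The step drawn here, read from left to right, is a retro-Diels-Alder loss of an alkene from a bicyclooctadiene to an arene.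

So your question splits in two. How high is the barrier at the level where the geometry was found? And what does each other level do to that number? Here is the convention we will use: the level is B3LYP-D3(BJ)/def2-SVP in the gas phase and the energies are given in electronic energy, unless something else is named; a barrier is counted from the reactant at its lowest located minimum. The saddle point and the minima on both sides were optimised at B3LYP-D3(BJ)/def2-SVP, and every other level is a single point on those geometries.

Let us take the shifts before the barriers, beginning with the two levels that change the basis set alone. In the calculation, going from B3LYP-D3(BJ)/def2-SVP to B3LYP-D3(BJ)/6-31G(d)//B3LYP-D3(BJ)/def2-SVP, in electronic energy in the gas phase, moves the barrier, counted from the reactant at its lowest located minimum, by 0.5 kcal/mol, which counts as about the same. For the second of these, going from B3LYP-D3(BJ)/def2-SVP to B3LYP-D3(BJ)/def2-TZVP//B3LYP-D3(BJ)/def2-SVP, in electronic energy in the gas phase, lowers the barrier, counted from the reactant at its lowest located minimum, by 2.5 kcal/mol. Now change the functional and keep the basis set: going from B3LYP-D3(BJ)/def2-SVP to PBE0-D3(BJ)/def2-SVP//B3LYP-D3(BJ)/def2-SVP, in electronic energy in the gas phase, raises the barrier, counted from the reactant at its lowest located minimum, by 6.2 kcal/mol. The remaining level changes functional and basis set at once: going from B3LYP-D3(BJ)/def2-SVP to ωB97X-D/6-311+G(d,p)//B3LYP-D3(BJ)/def2-SVP, in electronic energy in the gas phase, raises the barrier, counted from the reactant at its lowest located minimum, by 7.2 kcal/mol.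

Now for the barriers themselves, with the levels in the same order. As computed, the barrier in electronic energy above the reactant at its lowest located minimum in the gas phase, always with the saddle point and the minima on both sides as optimised at B3LYP-D3(BJ)/def2-SVP, comes to 28.5 kcal/mol at B3LYP-D3(BJ)/def2-SVP, 28.1 kcal/mol at B3LYP-D3(BJ)/6-31G(d), 26.0 kcal/mol at B3LYP-D3(BJ)/def2-TZVP, 34.7 kcal/mol at PBE0-D3(BJ)/def2-SVP and 35.8 kcal/mol at ωB97X-D/6-311+G(d,p).

Next come the reaction energies, again in that order. The calculation arrives at a reaction energy of -1.6 kcal/mol in electronic energy between the separate, relaxed molecules of the two sides at B3LYP-D3(BJ)/def2-SVP in the gas phase. The two levels with another basis set bring a reaction energy of -2.2 kcal/mol in electronic energy between the separate, relaxed molecules of the two sides at B3LYP-D3(BJ)/6-31G(d)//B3LYP-D3(BJ)/def2-SVP in the gas phase and a reaction energy of -9.0 kcal/mol in electronic energy between the separate, relaxed molecules of the two sides at B3LYP-D3(BJ)/def2-TZVP//B3LYP-D3(BJ)/def2-SVP in the gas phase. The two levels with another functional bring a reaction energy of 8.6 kcal/mol in electronic energy between the separate, relaxed molecules of the two sides at PBE0-D3(BJ)/def2-SVP//B3LYP-D3(BJ)/def2-SVP in the gas phase and a reaction energy of 1.3 kcal/mol in electronic energy between the separate, relaxed molecules of the two sides at ωB97X-D/6-311+G(d,p)//B3LYP-D3(BJ)/def2-SVP in the gas phase.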